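A: Take the methyl member as drawn: `C[CH:5]([NH2:8])[CH:6](O)[N:9]=O>>C/[CH:5]=[CH:6]/O.O=[N:9][NH2:8]`. C5 bears the amino nitrogen N8 and a methyl group. C6 bears a hydroxyl group and the nitroso nitrogen N9.

B: And the hydrogen member?

A: `O=[N:9][CH:6](O)[CH2:5][NH2:8]>>O[CH:6]=[CH2:5].O=[N:9][NH2:8]`. Here C5 is a methylene carbon, and every other group is the same. The changed group sits directly on a reacting atom.

B: Which bonds change between the reactant and the products?

A: C5-N8 breaks, C6-N9 breaks, and N8-N9 forms. C5, C6, N9 and N8 make a ring of four atoms at the saddle point. The products are an enol and `NN=O`.

B: What would one say about the methyl group from the structures alone?

A: The forecaster reasoned that C5 would become electron-poor while N8 draws the bonding pair away. It thought that a methyl group should stabilise such a carbon. It reasoned also that the methyl group should stabilise the double bond of the enol. The forecaster expected the methyl member to have the lower barrier, by a clear margin.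

B: Then we need energies, and a convention for them.

A: The convention: barriers are counted from the reactant as the data set optimised it on its own; unless something else is named they are given in electronic energy, in the gas phase, at B3LYP-D3/TZVP. The energies are the RGD1 data set's own, at B3LYP-D3/TZVP; the set assigned each saddle point to its reaction with a trained classifier and reports no path followed from any of them at a DFT level; bond orders and charges are ours, at B3LYP-D3(BJ)/def2-SVP on the data set's geometries.

B: What does the change at C5 do to the barrier?

A: The calculation gives that the barrier in electronic energy at B3LYP-D3/TZVP in the gas phase (above the reactant as the data set optimised it on its own) of the methyl member lies 3.6 kcal/mol below that of the hydrogen member.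

B: Now the saddle points. The group stands on C5. What charge sits there?

A: A word on definitions beforehand: bond orders are Wiberg bond orders in the IAO basis and charges are IAO charges, at B3LYP-D3(BJ)/def2-SVP on the data set's geometries. On C5 the calculation gives that the charge on C5 at the transition state of the methyl member, 0.04 e, is more positive than that at the transition state of the hydrogen member, -0.13 e.

B: And the other three ring atoms, and the three forming and breaking bonds?

A: By the calculation, the two members are about the same in the mean share of their change in bond order that the three forming and breaking bonds have made, the charge on N9, the charge on C6, the charge on N8 and the synchronicity, all at the transition state.

B: Where does each saddle point stand between its two sides?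

A: By the calculation, the transition state is central in both members.

B: The forecaster also leaned on the enol. What of the reaction energies?

A: The calculation gives that the reaction energy in electronic energy at B3LYP-D3/TZVP in the gas phase (between the molecules of the two sides, each as the data set optimised it on its own) for the hydrogen member, 13.4 kcal/mol, and that for the methyl member, 14.0 kcal/mol, are about the same.

B: Then to the forecast itself. Which member?

A: On the two barriers: the blind forecast that the methyl member would have the lower barrier holds: the barrier in electronic energy at B3LYP-D3/TZVP in the gas phase (above the reactant as the data set optimised it on its own) for the methyl member, 58.3 kcal/mol, is lower than that for the hydrogen member, 61.9 kcal/mol.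

B: And the size of the gap?

A: On the gap: the blind forecast of 2.0 kcal/mol for the gap by which the methyl member would lie below the other, both barriers taken in electronic energy at B3LYP-D3/TZVP in the gas phase (above the reactant as the data set optimised it on its own), came out 1.6 kcal/mol too small, which counts as a hit.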